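`O=[C:7]=[CH:3]F.O=[C:6]=[CH:8]F`

C3-C6 forms and C7-C8 forms: these are the two new carbon-carbon bonds this step has to make. No bond breaks outright to make room for them. C3-C7 drops to a single bond, and C8-C6 drops to a single bond. The whole change reads `O=[C:7]=[CH:3]F.O=[C:6]=[CH:8]F>>O=[C:7]1[C@@H:3](F)[C:6](=O)[C@@H:8]1F`.

The two starting molecules are the same compound, fluoroketene, labelled once as `O=[C:7]=[CH:3]F` and once as `O=[C:6]=[CH:8]F`. In the one, C7 is the carbonyl carbon, doubly bonded to its oxygen and doubly bonded to C3, and C3 carries one hydrogen and one fluorine. In the other, C6 is the carbonyl carbon, doubly bonded to its oxygen and to C8, and C8 carries one hydrogen and one fluorine. So each new bond joins the carbonyl carbon of one molecule to the fluorine-bearing carbon of the other.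

The product is a four-membered ring made of carbon alone. Its labelled structure is `O=[C:7]1[C@@H:3](F)[C:6](=O)[C@@H:8]1F`, and going round it from C7 the atoms run C3, C6, C8 and back to C7. Both oxygens stay on the carbons that brought them, as carbonyl groups on C7 and C6, and these two ring atoms share no bond with each other. The fluorines stay where they started, one on C3 and one on C8. Each of these two carbons keeps its hydrogen and now has a carbonyl carbon on either side of it in the ring. The drawing also fixes the configuration at C3 and at C8.

40 reactions that we have computed ourselves make up a card of this reaction's class: each, as drawn, a [2+2] cycloaddition of two ketenes to a cyclobutane-1,3-dione, each with a path that joins its two ends; all of them pair two ketenes with at most one group each. A barrier counts from the separated molecules; all energies are electronic, at ωB97M-V/def2-TZVP//B3LYP-D3(BJ)/def2-SVP in the gas phase. On the card the middle eight tenths of the barriers run from 8.6 kcal/mol to 20.6 kcal/mol, around a median of 16.1 kcal/mol. With each member left out in turn, the median of the others misses its barrier by 4.3 kcal/mol on the mean and comes within two kcal/mol for 25% of them. This reaction's own estimate, made without it, is 16.5 kcal/mol. Its calculated barrier is 8.7 kcal/mol. Against the card's middle eight tenths this barrier lies at the span's lower edge. The estimate missed by 7.8 kcal/mol, too high; that is larger than the card's mean error of 4.3 kcal/mol. At the saddle point, for C3-C6 the card's middle eight tenths run from 1.70 Å to 1.91 Å, the card's estimate is 1.75 Å, the calculated length 1.90 Å; for C7-C8 the card's middle eight tenths run from 2.57 Å to 2.84 Å, the card's estimate is 2.70 Å, the calculated length 2.90 Å. Judged by how far the bond changes have come, the transition state is early.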